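As drawn, the reacting atoms are a ring carbon of a dimethylcyclopropane and the cyano group it carries: `C[C@@H]1[C@H](C)[C@@H:4]1[C:9]#[N:1]>>C[C@@H]1[C@H](C)[C@@H:4]1[N+:1]#[C-:9]`. Sorted by what happens to the bonds, this step stands with steps that start from one molecule, from two public data sets, recomputed at one level, in which likewise a carbon-nitrogen bond forms and a carbon-carbon bond breaks. For the class it counts which bonds change and which of them share an atom, nothing else in the molecule; no member has more than 10 non-hydrogen atoms.

The reactant is a cyclopropane in which all three ring carbons bear a substituent. C4 carries one hydrogen and the cyano group, which is attached through its carbon, C9. The two other ring carbons flank C4 and are bonded to one another, and each carries one methyl group and one hydrogen. These two methyl-bearing carbons are the direct neighbours of the reacting ring carbon. C9 has two bonded partners, C4 and N1, and its triple bond to N1 leaves N1 terminal, with no further substituent. Neither atom of the cyano group carries a formal charge in the reactant. The bond that breaks, C4-C9, lies outside the ring, and the bond that forms, C4-N1, lies outside it as well. The two bonds have C4 as their common atom, and the new partner of C4 is the terminal atom of the group it already carries. The product is an isocyanide: C4 now bears N1 in place of C9, N1 carries a formal positive charge and stands between C4 and C9, and C9, now terminal, carries a formal negative charge.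

One level throughout, B3LYP-D3(BJ)/def2-SVP, geometries and harmonic frequencies included; 298.15 K, an ideal gas at 1 atm; in this class one molecule passes through the saddle point; each barrier is taken from the minimum at the reactant end of the path. A free energy of activation holds more than the electronic barrier: the changes in zero-point energy and thermal enthalpy, and the entropy change times minus the temperature. The electronic barrier of this step, 65.2 kcal/mol, becomes 63.5 kcal/mol in free energy: the correction amounts to -1.7 kcal/mol. 250 of this class's steps give a median correction of -2.0 kcal/mol; their middle four fifths span -3.3 kcal/mol to -1.3 kcal/mol; the step told here lies inside that range. For a further step of the class: its electronic barrier less 2.0 kcal/mol, margin 1.3 kcal/mol: enough in at least four of five counted steps. Here: 65.2 kcal/mol less 2.0 kcal/mol leaves 63.2 kcal/mol, against 63.5 kcal/mol computed: 0.3 kcal/mol apart, inside the margin.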